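Read off the drawings: both reactions use the same partner, `[S-:4][N+:3]#[C:2]c1ccccc1`, with a phenyl ring on C2, then N3, then a terminal S4 carrying the formal negative charge. The other partner is a monosubstituted alkene, `C=CC1CC1` in one member and `C=Cc1ccsc1` in the other. For the cyclopropyl member the reaction as drawn is `c1ccc([C:2]#[N+:3][S-:4])cc1.C1CC1[CH:5]=[CH2:9]>>c1ccc([C:2]2=[N:3][S:4][CH2:9][C@H:5]2C2CC2)cc1`. C2-C5 forms and S4-C9 forms. The product `c1ccc([C:2]2=[N:3][S:4][CH2:9][C@H:5]2C2CC2)cc1` holds a five-membered ring. The one thing changed is the group on C5: a cyclopropyl ring or a 3-thienyl ring. C5 gains a bond, so the change sits directly on a reacting atom. The methylene end, C9, carries no group in either member.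

Now the expectation from the structures alone. The forecaster reasoned that a 3-thienyl ring would conjugate directly with the alkene and extend its pi system. It reasoned that the frontier orbital gap with the dipole would narrow and that charge or radical character at C5 would spread into the ring. The cyclopropyl ring was thought to offer only weaker donation through its bent bonds. The forecaster judged that neither group would be a strong activator, and it guessed a size for the gap with that in mind. The forecaster expected the 3-thienyl member to have the lower barrier.

The level is ωB97M-V/def2-TZVP//B3LYP-D3(BJ)/def2-SVP in the gas phase, the energies are given in electronic energy and a barrier is counted from the separated molecules, unless something else is named. On the order of the two members, the blind forecast that the 3-thienyl member would have the lower barrier holds: the barrier in electronic energy above the separated molecules at ωB97M-V/def2-TZVP//B3LYP-D3(BJ)/def2-SVP in the gas phase for the cyclopropyl member, 10.8 kcal/mol, is higher than that for the 3-thienyl member, 6.6 kcal/mol. The blind forecast of 1.5 kcal/mol for the gap by which the 3-thienyl member would lie below the other, both barriers taken in electronic energy above the separated molecules at ωB97M-V/def2-TZVP//B3LYP-D3(BJ)/def2-SVP in the gas phase, came out 2.7 kcal/mol too small. Stated from one member to the other, the barrier in electronic energy above the separated molecules at ωB97M-V/def2-TZVP//B3LYP-D3(BJ)/def2-SVP in the gas phase of the 3-thienyl member lies 4.2 kcal/mol below that of the cyclopropyl member. The barrier in electronic energy above the separated molecules at B3LYP-D3(BJ)/def2-SVP in the gas phase for the 3-thienyl member, 3.2 kcal/mol, is lower than that for the cyclopropyl member, 7.0 kcal/mol.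

Now the transition states. Bond orders are Wiberg bond orders in the IAO basis, at B3LYP-D3(BJ)/def2-SVP. The group sits on C5, and the new bond at that atom is C2-C5, the one to ask about at the start. The optimised structures have 2.25 Å for C2-C5 and 2.67 Å for S4-C9 at the transition state of the cyclopropyl member, and 2.25 Å for C2-C5 and 2.54 Å for S4-C9 at the transition state of the 3-thienyl member. The two members are about the same in the C2-C5 distance and the mean share of their change in bond order that the two forming bonds have made, all at the transition state. Turning to the sulfur end of the dipole, S4-C9 at the transition state of the 3-thienyl member, 2.54 Å, is shorter than that bond at the transition state of the cyclopropyl member, 2.67 Å.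

How evenly do the two new bonds form? The synchronicity at the transition state of the 3-thienyl member, 0.89, is smaller than that at the transition state of the cyclopropyl member, 1.00, and C2-C5 and S4-C9 are about equally far along at the transition state of the cyclopropyl member. As for the position on the path, the transition state is early in both members. On the product side, the reaction energy in electronic energy between the separate, relaxed molecules of the two sides at ωB97M-V/def2-TZVP//B3LYP-D3(BJ)/def2-SVP in the gas phase for the cyclopropyl member, -50.6 kcal/mol, and that for the 3-thienyl member, -50.2 kcal/mol, are about the same.

Does the S4-C9 distance go along with the barrier here?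

In this pair the lower barrier in electronic energy above the separated molecules at ωB97M-V/def2-TZVP//B3LYP-D3(BJ)/def2-SVP in the gas phase goes with the shorter S4-C9 distance at the transition state.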